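At the sight of the structures the forecaster thought of the six-membered ring and of the two carbon-nitrogen single bonds around its nitrogen pair. The step as drawn is `C[Si](C)(C)[C:2]1=[C:8](C)[CH2:1][N:6]=[N:5][CH2:9]1>>C[Si](C)(C)[C:2]([C:8](C)=[CH2:1])=[CH2:9].[N:5]#[N:6]`. The step drawn here, read from left to right, is a retro-Diels-Alder loss of dinitrogen from a 3,6-dihydropyridazine to a diene. On the left stands a ring with two nitrogen atoms next to each other, N5 and N6, joined by a double bond. N5 is bonded to the methylene carbon C9 and N6 to the methylene carbon C1. C9 is bonded to C2, C1 is bonded to C8, and C2 and C8 share the ring double bond. C2 carries the trimethylsilyl group and C8 carries the methyl group. On the right stand dinitrogen and an open chain of four carbons, C1, C8, C2 and C9, with a double bond at each end. The drawing therefore fixes the changes: C1-N6 and C9-N5 break, C9-C2 and C8-C1 rise to double bonds, C2-C8 drops to a single bond, and N6-N5 rises to a triple bond.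

The forecaster reasoned that the driving force would be very large, with a dinitrogen molecule released and a conjugated diene formed. From that driving force the forecaster concluded that the transition state would lie early. Both breaking bonds should then be stretched only moderately at the saddle point. The forecaster thought that the methyl group on C8 and the silyl group on C2 would each donate a little electron density into the developing diene. That donation should lower the barrier slightly relative to the bare ring. The effect was expected to stay modest, with little charge separation in the process. The forecaster argued that C9-N5 would be the more advanced of the two breaking bonds, with the silyl group next to C9. A silicon atom should also lend mild stabilization to developing electron deficiency on the adjacent carbon. C9-N5 was thought to be slightly longer than C1-N6 at the saddle point.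

The energy of the step comes first. Unless something else is named, an energy here is an electronic energy at ωB97M-V/def2-TZVP on geometries from B3LYP-D3(BJ)/def2-SVP in the gas phase, and a barrier is counted from the minimum at the reactant end of the path. For the step as a whole the calculation finds a reaction energy of -35.1 kcal/mol in electronic energy between the minima at the two ends of the path at ωB97M-V/def2-TZVP//B3LYP-D3(BJ)/def2-SVP in the gas phase. The climb comes out as a 15.2 kcal/mol barrier in electronic energy above the minimum at the reactant end of the path at ωB97M-V/def2-TZVP//B3LYP-D3(BJ)/def2-SVP in the gas phase. The blind forecast of 29.0 kcal/mol for the barrier in electronic energy above the minimum at the reactant end of the path at ωB97M-V/def2-TZVP//B3LYP-D3(BJ)/def2-SVP in the gas phase was 13.8 kcal/mol too high.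

The geometry of the two breaking bonds is the next question. The optimised ring has C9-N5 at 1.50 Å at the reactant end of the path and C1-N6 at 1.50 Å. The bond on the silyl side reaches C9-N5 at 1.81 Å at the transition state. The forecast of 2.10 Å for C9-N5 was 0.29 Å too long. The methyl side of the ring gives C1-N6 at 1.88 Å. The forecast of 2.02 Å for C1-N6 was 0.14 Å too long, which counts as a hit. The guess that C9-N5 would be the longer of the two bonds at the saddle point does not hold.

A second measure of the same changes comes from the electrons. By bond order is meant the Wiberg bond order in the IAO basis, by charge the IAO charge, at B3LYP-D3(BJ)/def2-SVP. The two breaking bonds show a C9-N5 bond order of 0.59 at the transition state and a C1-N6 bond order of 0.55. Among the carbon-carbon bonds the structure has a C9-C2 bond order of 1.28, a C8-C1 bond order of 1.30 and a C2-C8 bond order of 1.49. The nitrogen pair has an N6-N5 bond order of 2.36. Counted from one end of the path to the other, C9-N5 stands at 38% of its change in bond order, and C1-N6 stands at 43% of its change in bond order. On average the two breaking bonds stand at 40% of their change in bond order. C1-N6 and C9-N5 are about equally far along at the transition state. Along the path the bonds change in one stage. As for the position of the transition state on the path, the blind forecast that the transition state would be early does not hold: the transition state is central.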